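Start with what is drawn. In the azide `CC[N:3]=[N+:4]=[N-:5]` an ethyl group sits on N3, N4 in the middle carries a formal plus charge, and the terminal nitrogen N5 carries a formal minus charge and no group at all. In the alkyne `Clc1cccc([C:7]#[CH:9])c1` the triple bond joins C7, which bears the chlorine-substituted aryl ring, to C9, which bears a hydrogen.

Both ends of the azide have to find a carbon, and a five-membered ring closes over N3, N4, N5, C7 and C9. That can happen in two ways. One path, `CC[N:3]=[N+:4]=[N-:5].Clc1cccc([C:7]#[CH:9])c1>>CC[n:3]1[n:4][n:5][c:7](-c2cccc(Cl)c2)[cH:9]1`, forms N3-C9 and N5-C7, and the substituted carbon ends up at the terminal nitrogen. The other path, `CC[N:3]=[N+:4]=[N-:5].Clc1cccc([C:7]#[CH:9])c1>>CC[n:3]1[n:4][n:5][cH:9][c:7]1-c1cccc(Cl)c1`, forms N3-C7 and N5-C9, and the substituted carbon ends up at the substituted nitrogen, with the aryl ring and the ethyl group on neighbouring ring atoms.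

The drawing gives the connectivity and stops there. What has to be known is how high each barrier stands. What could anyone say about that from the structures alone? The forecaster reasoned that N3 would be the more nucleophilic end of the azide and N5 the more electrophilic end. It reasoned that C9 would accept electron density more readily, because the aryl ring would stabilize negative character at C7. The forecaster expected that N3 would reach toward C9 and N5 toward C7. It argued that the aryl ring and the ethyl group would interfere with each other on adjacent ring atoms if C7 were to bond to N3. The forecaster expected that the path with the substituted carbon at the terminal nitrogen would have the lower barrier and put a figure on the gap.

Any energy needs its convention stated: energies are given in electronic energy at ωB97M-V/def2-TZVP//B3LYP-D3(BJ)/def2-SVP in the gas phase and a barrier is counted from the separated molecules, unless something else is named. The blind forecast that the substituted carbon at terminal nitrogen path would have the lower barrier does not hold: the barrier in electronic energy above the separated molecules at ωB97M-V/def2-TZVP//B3LYP-D3(BJ)/def2-SVP in the gas phase on the substituted carbon at terminal nitrogen path, 19.7 kcal/mol, is higher than that on the substituted carbon at substituted nitrogen path, 18.0 kcal/mol. As to the size of the gap, the blind forecast of 1.2 kcal/mol for the gap by which the substituted carbon at terminal nitrogen path would lie below the other, both barriers taken in electronic energy above the separated molecules at ωB97M-V/def2-TZVP//B3LYP-D3(BJ)/def2-SVP in the gas phase, came out 2.9 kcal/mol too large.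

Which path does the calculation put in front, and by what margin? The substituted carbon at substituted nitrogen path is favoured over the substituted carbon at terminal nitrogen path, of the paths computed. In terms of the barriers, the barrier in electronic energy above the separated molecules at ωB97M-V/def2-TZVP//B3LYP-D3(BJ)/def2-SVP in the gas phase of the substituted carbon at substituted nitrogen path lies 1.7 kcal/mol below that of the substituted carbon at terminal nitrogen path.

What do the two transition states look like? In each, the reacting atoms form a ring of five atoms. The next thing to ask is how far the forming bonds have come. To measure that, bond orders are Wiberg bond orders in the IAO basis, at B3LYP-D3(BJ)/def2-SVP. N3-C9 has covered 23% of the way to its product bond order at the transition state of the substituted carbon at terminal nitrogen path, and N5-C7 has covered 20% of the way to its product bond order. Is either bond running in front there? At the transition state of the substituted carbon at terminal nitrogen path, N3-C9 and N5-C7 are about equally far along. The other path faces the same two questions. N3-C7 has covered 20% of the way to its product bond order at the transition state of the substituted carbon at substituted nitrogen path, and N5-C9 has covered 24% of the way to its product bond order. At the transition state of the substituted carbon at substituted nitrogen path, N5-C9 and N3-C7 are about equally far along.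

Do the two paths differ in these respects? The two paths are about the same in the mean share of their change in bond order that the two forming bonds have made and the synchronicity, all at the transition state. And where do the saddle points lie along the way? The transition state is early in both paths.

What of the far end of the reaction, once each ring is closed? The reaction energy in electronic energy between the separate, relaxed molecules of the two sides at ωB97M-V/def2-TZVP//B3LYP-D3(BJ)/def2-SVP in the gas phase on the substituted carbon at substituted nitrogen path, -74.6 kcal/mol, is higher than that on the substituted carbon at terminal nitrogen path, -76.6 kcal/mol.

One question remains: how far does the gap hang on the method? The barrier in electronic energy above the separated molecules at B3LYP-D3(BJ)/def2-SVP in the gas phase on the substituted carbon at terminal nitrogen path, 14.4 kcal/mol, is higher than that on the substituted carbon at substituted nitrogen path, 12.5 kcal/mol.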